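`C1C[N+:1]([O-:7])=[CH:4]C1.CC(=O)N=[C:6]=[S:2]`

Two bonds have to be made, C4-C6 and O7-S2, in `C1C[N+:1]([O-:7])=[CH:4]C1.CC(=O)N=[C:6]=[S:2]>>CC(=O)/N=[C:6]1\[C@H:4]2CCC[N:1]2[O:7][S:2]1`. C4 is the ring carbon double-bonded to N1, and O7 is the oxygen bonded to N1, with a negative formal charge against the positive one on N1. C6 is the central carbon of the isothiocyanate group, double-bonded to S2 on one side and to the nitrogen bearing the acetyl group on the other. In the product C4-N1 drops to a single bond, and C6-S2 drops to a single bond. C6 keeps its double bond to the nitrogen bearing the acetyl group, and both formal charges are gone. The product holds two five-membered rings that share one bond.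

The step drawn here, read from left to right, is a 1,3-dipolar cycloaddition of a nitrone to an isothiocyanate. This way round at the carbon-sulfur double bond is one of several ways in which these two partners could add: at either double bond of the isothiocyanate group, and either way round at each; calculation alone does not settle which way such partners take in an experiment.

How high is the saddle point between these two ends? And is that height one number, or does it shift with the kind of energy quoted?

What follows is electronic energy at ωB97M-V/def2-TZVP on geometries from B3LYP-D3(BJ)/def2-SVP in the gas phase, with each barrier counted from the separated molecules, wherever nothing else is named. For this step the calculation arrives at a barrier that comes to 18.5 kcal/mol in electronic energy above the separated molecules at ωB97M-V/def2-TZVP//B3LYP-D3(BJ)/def2-SVP in the gas phase.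

What does zero-point energy do to that figure? The step then faces a barrier that comes to 19.6 kcal/mol in electronic energy with zero-point energy above the separated molecules at ωB97M-V/def2-TZVP//B3LYP-D3(BJ)/def2-SVP in the gas phase.

And the thermal terms of enthalpy? Here the step faces a barrier that comes to 19.1 kcal/mol in enthalpy above the separated molecules at ωB97M-V/def2-TZVP//B3LYP-D3(BJ)/def2-SVP in the gas phase. Going from electronic energy to enthalpy at B3LYP-D3(BJ)/def2-SVP in the gas phase moves the barrier, counted from the separated molecules, by 0.6 kcal/mol: the two values count as about the same.

The next kind of energy is the one that enters the rate of a step: the difference between the saddle point and the reactants in their standard state at a given temperature. What does this kind of energy make of the saddle point? The calculation arrives at a barrier that comes to 33.0 kcal/mol in free energy (harmonic, 1 atm) above the separated molecules at ωB97M-V/def2-TZVP//B3LYP-D3(BJ)/def2-SVP in the gas phase. Going from electronic energy to free energy (harmonic, 1 atm) at B3LYP-D3(BJ)/def2-SVP in the gas phase raises the barrier, counted from the separated molecules, by 14.5 kcal/mol.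

Does the treatment of the low vibrational modes move this figure? With that treatment changed, the step faces a barrier that comes to 33.3 kcal/mol in free energy (low modes after Grimme, 1 atm) above the separated molecules at ωB97M-V/def2-TZVP//B3LYP-D3(BJ)/def2-SVP in the gas phase.

The last choice is the standard state. The harmonic treatment now gives a barrier that comes to 31.1 kcal/mol in free energy (harmonic, 1 M) above the separated molecules at ωB97M-V/def2-TZVP//B3LYP-D3(BJ)/def2-SVP in the gas phase. The low-mode treatment gives a barrier that comes to 31.4 kcal/mol in free energy (low modes after Grimme, 1 M) above the separated molecules at ωB97M-V/def2-TZVP//B3LYP-D3(BJ)/def2-SVP in the gas phase.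

Where does the step lead? The path ends with a reaction energy that comes to 1.7 kcal/mol in electronic energy between the minima at the two ends of the path at ωB97M-V/def2-TZVP//B3LYP-D3(BJ)/def2-SVP in the gas phase. The step carries a reaction energy that comes to 10.5 kcal/mol in electronic energy between the minima at the two ends of the path at B3LYP-D3(BJ)/def2-SVP in the gas phase.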